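Which bonds change, and between which labelled atoms, in the step `CCO[C@@:1]1(C)[O:8][O:4][O:5][CH2:2]1>>[O:5]=[CH2:2].CCO/[C:1](C)=[O+:8]/[O-:4]`?

C1 carries an ethoxy group and a methyl group, and its ring neighbour C2 is a methylene carbon with two hydrogens. As drawn, from left to right, this step is a cycloreversion of a primary ozonide to a carbonyl oxide and a carbonyl compound. The reactant `CCO[C@:1]1(C)[CH2:2][O:5][O:4][O:8]1` is a five-membered ring of two carbons and three oxygens, in the sequence C1, O8, O4, O5, C2, with C1 as its one drawn stereocentre. The products are formaldehyde `[CH2:2]=[O:5]` and the carbonyl oxide `CCO/[C:1](C)=[O+:8]/[O-:4]`. C1-C2 breaks, and O4-O5 breaks. The two double bonds are the new bonds of the product side: C1-O8 rises to a double bond, and O5-C2 rises to a double bond. Formaldehyde consists of C2, its two hydrogens and O5. The carbonyl oxide holds C1 with its ethoxy and methyl groups, O8 with a positive formal charge, and terminal O4 with a negative formal charge.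

Each reaction energy is taken between the separate, relaxed molecules of the two sides; the comparison is of electronic energies in the gas phase; only the level of the energy changes: the geometries are those of B3LYP-D3(BJ)/def2-SVP. For this step the calculation gives a reaction energy of -5.1 kcal/mol at B3LYP-D3(BJ)/def2-SVP and of -4.0 kcal/mol at ωB97M-V/def2-TZVP; that is a shift of +1.1 kcal/mol. For this class (31 counted steps), the shift has its median at +3.5 kcal/mol; +2.5 kcal/mol to +4.1 kcal/mol holds eight of ten; this step, one of those counted, lies under that span. For a further step of this class, the class's rule gives its reaction energy at ωB97M-V/def2-TZVP as the one at B3LYP-D3(BJ)/def2-SVP plus 3.5 kcal/mol; the margin is 1.0 kcal/mol, as far as that span reaches from the median; it is the shift's spread that the margin measures: how near either level comes to the true value is another matter. This step by the rule: -5.1 kcal/mol plus 3.5 kcal/mol comes to -1.6 kcal/mol, against -4.0 kcal/mol at ωB97M-V/def2-TZVP; the difference, 2.4 kcal/mol, is outside the margin.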